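A: Here are the bonds to make and break, on this step: `CCC1(C)C[C:2](=[O+:7][O-:6])C1>>CCC1(C)C[C:2]2(C1)[O:7][O:6]2`. C2-O6 forms, and C2-O7 drops to a single bond. As drawn, nothing breaks.

B: What do the two ends look like?

A: In the reactant, C2 is a member of a four-membered ring and bears O7, and O7 bears O6. O7 carries the formal plus charge and O6 the formal minus charge. The ring carbon across from C2 bears an ethyl and a methyl group. In the product, C2, O7 and O6 make up a three-membered ring, and C2 is still a member of the four-membered ring.

B: Give the step its name.

A: As drawn, from left to right, this step is a closure of a carbonyl oxide to a dioxirane.

B: Where were the structures found?

A: The saddle point and the minima on both sides were optimised at B3LYP-D3(BJ)/def2-SVP. The other levels are single points on those geometries.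

B: Then the open questions are these. How high is the barrier, and how far does that number differ from level to level? What is the reaction energy at each level?

A: The convention comes before any number. Unless the sentence names something else, read every energy as electronic energy at B3LYP-D3(BJ)/def2-SVP in the gas phase and every barrier as measured from the reactant at its lowest located minimum.

B: Shifts come next. What does M06-2X/def2-TZVP do to the barrier?

A: Going from B3LYP-D3(BJ)/def2-SVP to M06-2X/def2-TZVP//B3LYP-D3(BJ)/def2-SVP, in electronic energy in the gas phase, moves the barrier, counted from the reactant at its lowest located minimum, by 0.2 kcal/mol: the two values count as about the same.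

B: And ωB97X-D/def2-SVP?

A: Going from B3LYP-D3(BJ)/def2-SVP to ωB97X-D/def2-SVP//B3LYP-D3(BJ)/def2-SVP, in electronic energy in the gas phase, moves the barrier, counted from the reactant at its lowest located minimum, by 0.5 kcal/mol: the two values count as about the same.

B: Now the barriers themselves, beginning with the level of the geometry.

A: On the way from the reactant to the saddle point, the calculation gives a barrier that comes to 19.7 kcal/mol in electronic energy above the reactant at its lowest located minimum at B3LYP-D3(BJ)/def2-SVP in the gas phase. The same saddle point then has a barrier that comes to 19.5 kcal/mol in electronic energy above the reactant at its lowest located minimum at M06-2X/def2-TZVP//B3LYP-D3(BJ)/def2-SVP in the gas phase. The remaining single point shows a barrier that comes to 20.2 kcal/mol in electronic energy above the reactant at its lowest located minimum at ωB97X-D/def2-SVP//B3LYP-D3(BJ)/def2-SVP in the gas phase.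

B: Turn to the product, with its three-membered ring closed. What separates it from the reactant?

A: For the closure, the calculation yields a -21.3 kcal/mol reaction energy in electronic energy between the reactant and the product, each at its lowest located minimum at B3LYP-D3(BJ)/def2-SVP in the gas phase. The next single point carries a -26.3 kcal/mol reaction energy in electronic energy between the reactant and the product, each at its lowest located minimum at M06-2X/def2-TZVP//B3LYP-D3(BJ)/def2-SVP in the gas phase. The remaining one comes with a -25.3 kcal/mol reaction energy in electronic energy between the reactant and the product, each at its lowest located minimum at ωB97X-D/def2-SVP//B3LYP-D3(BJ)/def2-SVP in the gas phase.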